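`C=[C:7]([O:8]O)[CH:1]=[O:5]`

A: C7 carries a methylene group, O8 of a hydroperoxy group, and C1, a formyl carbon with O5 as its oxygen. The reaction as drawn is `C=[C:7]([O:8]O)[CH:1]=[O:5]>>C=[C:7]1[O:5][CH:1]1[O:8]O`.

B: What does the right-hand side hold?

A: The product as drawn has a three-membered ring. Its members are C7, O5 and C1. The methylene group stays on C7, and the hydroperoxy group now stands on C1 through O8.

B: So O8 changes its carbon?

A: As drawn, yes. O8 is bonded to C7 on the left and to C1 on the right. O5 is bonded to C1 alone on the left and to both C1 and C7 on the right.

B: Then list the changes.

A: C1-O8 forms, C7-O5 forms, C7-O8 breaks, and C1-O5 drops to a single bond. Two bonds form and one breaks.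

B: And what stays as drawn?

A: C1 keeps its hydrogen. The carbon-carbon double bond to the methylene group and the oxygen-oxygen bond of the hydroperoxy group stand on both sides.

B: Before we follow the path, state the conventions.

A: Unless something else is named, an energy here is an electronic energy at B3LYP-D3(BJ)/def2-SVP in the gas phase, and a barrier is counted from the minimum at the reactant end of the path. Bond orders are Wiberg bond orders in the IAO basis and charges are IAO charges.

B: Where do C1-O8, C7-O5 and C7-O8 stand on the climb?

A: In the calculation, at 26% of the stretch of the path in which the bonds change the electronic energy at B3LYP-D3(BJ)/def2-SVP in the gas phase is 62.3 kcal/mol above the minimum at the reactant end of the path, with C1-O8 at 1.98 Å (bond order 0.16), C7-O5 at 2.30 Å (0.08), C7-O8 at 1.88 Å (0.69).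

B: Where does the transition state lie?

A: The transition state comes at 53% of the stretch of the path in which the bonds change.

B: How high is the barrier there?

A: The step has a barrier in electronic energy above the minimum at the reactant end of the path at B3LYP-D3(BJ)/def2-SVP in the gas phase that comes to 87.8 kcal/mol. Right beside it stands a barrier in electronic energy above the minimum at the reactant end of the path at ωB97M-V/def2-TZVP//B3LYP-D3(BJ)/def2-SVP in the gas phase that comes to 89.4 kcal/mol.

B: How far have the three forming and breaking bonds come at the transition state?

A: The three forming and breaking bonds have made 51% of their change in bond order at the transition state, on average: by that measure (under 40% early, over 60% late) it is central; where it lies on the way, in per cent of the stretch, is another measure.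

B: Do C7-O8 and C7-O5 change together or one after the other?

A: Along the path C7-O5 lags behind C7-O8. Along the path the bonds change in one stage.

B: Past the saddle point, where do C1-O8, C7-O5 and C7-O8 stand?

A: Along the computed path, at 99% of the stretch of the path in which the bonds change the electronic energy at B3LYP-D3(BJ)/def2-SVP in the gas phase is 38.5 kcal/mol above the minimum at the reactant end of the path, with C1-O8 at 1.39 Å (bond order 0.97), C7-O5 at 1.51 Å (0.93), C7-O8 at 2.40 Å (0.05). At 99% of that stretch the path is not yet at its end: the energy there lies 11.0 kcal/mol above the minimum at the product end of the path. The step carries a reaction energy of 27.5 kcal/mol in electronic energy between the minima at the two ends of the path at B3LYP-D3(BJ)/def2-SVP in the gas phase.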